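`C/[N+:8]([CH2-:4])=[CH:7]/C#N.C1CC1[C:9]#[CH:6]`

Two bonds have to be made: C7-C6 forms and C4-C9 forms. No bond of the drawn structures is broken outright. The partners are `C/[N+:8]([CH2-:4])=[CH:7]/C#N`, which carries a formal negative charge on the methylene carbon C4 and a formal positive charge on N8, and the alkyne `C1CC1[C:9]#[CH:6]`, whose C9 bears the cyclopropyl group while C6 bears a hydrogen.

What comes of joining them in this way? C4 and C7 both hang on N8, and C9 and C6 are joined to each other, so a ring closes. The product `C[N:8]1[CH2:4][C:9](C2CC2)=[CH:6][C@@H:7]1C#N` is a five-membered ring in which C7 keeps its cyano group and N8 its methyl group. The triple bond C6-C9 drops to a double bond, and the double bond C7-N8 drops to a single bond.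

How high is the saddle point between the two sides, and what is set free beyond it? A convention is needed before any energy is named: unless something else is named, an energy here is an electronic energy at B3LYP-D3(BJ)/def2-SVP in the gas phase, and a barrier is counted from the separated molecules. The geometries were optimised at that level, and the calculation finds a barrier in electronic energy above the separated molecules at B3LYP-D3(BJ)/def2-SVP in the gas phase that comes to 2.7 kcal/mol. For the step as a whole there is a -72.6 kcal/mol reaction energy in electronic energy between the separate, relaxed molecules of the two sides at B3LYP-D3(BJ)/def2-SVP in the gas phase.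

What part of that barrier is the dispersion term? On the same geometries, with the term left out, there is a barrier in electronic energy above the separated molecules at B3LYP/def2-SVP//B3LYP-D3(BJ)/def2-SVP in the gas phase that comes to 10.3 kcal/mol. Put as a shift, at B3LYP-D3(BJ)/def2-SVP, in electronic energy, the D3(BJ) dispersion term lowers the barrier, counted from the separated molecules, by 7.5 kcal/mol. The reaction energy there is a -65.6 kcal/mol reaction energy in electronic energy between the separate, relaxed molecules of the two sides at B3LYP/def2-SVP//B3LYP-D3(BJ)/def2-SVP in the gas phase.

What does another basis set give, the dispersion term kept? The answer is a barrier in electronic energy above the separated molecules at B3LYP-D3(BJ)/6-31G(d)//B3LYP-D3(BJ)/def2-SVP in the gas phase that comes to 1.6 kcal/mol. Against the level of the geometry, in electronic energy in the gas phase, the change from B3LYP-D3(BJ)/def2-SVP to B3LYP-D3(BJ)/6-31G(d)//B3LYP-D3(BJ)/def2-SVP lowers the barrier, counted from the separated molecules, by 1.1 kcal/mol.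

What of the next name in the row? On the same geometries the result is a barrier in electronic energy above the separated molecules at PBE0-D3(BJ)/def2-TZVP//B3LYP-D3(BJ)/def2-SVP in the gas phase that comes to 3.4 kcal/mol. Here in electronic energy in the gas phase, the change from B3LYP-D3(BJ)/def2-SVP to PBE0-D3(BJ)/def2-TZVP//B3LYP-D3(BJ)/def2-SVP moves the barrier, counted from the separated molecules, by 0.7 kcal/mol, which counts as about the same. Beside it stands a -77.1 kcal/mol reaction energy in electronic energy between the separate, relaxed molecules of the two sides at PBE0-D3(BJ)/def2-TZVP//B3LYP-D3(BJ)/def2-SVP in the gas phase.

Two levels are left, and they differ from each other in the basis set alone. How do they stand against the geometry's own level? For the one, in electronic energy in the gas phase, the change from B3LYP-D3(BJ)/def2-SVP to ωB97X-D/def2-SVP//B3LYP-D3(BJ)/def2-SVP raises the barrier, counted from the separated molecules, by 1.7 kcal/mol. For the other, in electronic energy in the gas phase, the change from B3LYP-D3(BJ)/def2-SVP to ωB97X-D/def2-TZVP//B3LYP-D3(BJ)/def2-SVP raises the barrier, counted from the separated molecules, by 4.1 kcal/mol.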